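How do I set two reactions that share no molecule side by side, starting from nothing but their drawings?

Begin with the page itself: `C[CH:2]=[CH2:1]` and `N=[C:12]=[O:3]` are the starting structures of the first reaction, and `C[N:14]1C[C:5]1(N)[CH:11]=[CH2:9]` and `[H][H]` are those of the second reaction. The drawings end at `[H]/N=[C:12]1\[O:3][CH:2](C)[CH2:1]1` for the first reaction and at `C[NH:14]C/[C:5](N)=[CH:11]/[CH3:9]` for the second reaction. Patience pays here, so let us read each structure atom by atom and ask what each one carries.

Take the first reaction. Its hydrocarbon is propene. The double bond of propene joins C1, a methylene end, to C2, which carries the methyl group. The other structure is isocyanic acid, a chain of three heavy atoms: a nitrogen with its hydrogen, the central carbon C12, and the oxygen O3. C12 is doubly bonded to both of its neighbours.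

Now look across the arrow. Two bonds form, C1-C12 and C2-O3. With them a ring of four atoms closes, running from C12 to O3, on to C2, on to C1 and back to C12. C2-C1 drops to a single bond. C12-O3 drops to a single bond as well. The nitrogen stays outside the ring, doubly bonded to C12, and it keeps its hydrogen. The methyl group stays on C2. At the transition state the reacting atoms form a ring of four atoms, and these are the four atoms of the drawn ring. What stands at the end that was absent at the start is a ring holding an oxygen, with a carbon-nitrogen double bond attached to it.

Turn to the second reaction. Its ring holds three atoms: N14, a methylene carbon and C5. N14 carries a methyl group. C5 carries two groups outside the ring, an amino group and a vinyl group, and the double bond of that vinyl group joins C11 to C9. The other structure is the hydrogen molecule, with Ha bonded to Hb.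

Here the list of changes is a little busier, so go through it slowly. Two bonds break, Ha-Hb and N14-C5. Two bonds form, N14-Ha and C9-Hb. C5-C11 rises to a double bond, and C9-C11 drops to a single bond. The ring opens at N14-C5, and the methylene carbon stays on N14. Read round the reacting atoms now: N14, Ha, Hb, C9, C11, C5 and back to N14. At the transition state they form a ring of six atoms. At the end, N14 carries its methyl group, the methylene carbon and Ha. C9 has become a methyl group by taking up Hb, and the amino group sits on C5, a carbon of the new double bond.

Now lay the two drawings next to each other. The first reaction closes a ring and the second reaction opens one. Each drawing has a carbon-carbon double bond at the start. In the first reaction that double bond is gone at the end; in the second reaction a carbon-carbon double bond is still there, moved one atom along the chain. Each reaction makes two new bonds. The groups differ as well: an oxygen sits in the first reaction, and two nitrogens sit in the second reaction.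

Reading the lists of changing bonds in both drawings, one finds that one or more of the bonds that form or break in the second reaction end at a hydrogen atom, in the first reaction none does; both start from two molecules and end as one; the two are paired because their electronic barriers lie within 5.0 kcal/mol, their heavy atoms within three, they share no molecule and are not of one class. In the second drawing the bonds at hydrogen are N14-Ha, C9-Hb and Ha-Hb.

All barriers here stand at ωB97M-V/def2-TZVP on geometries from B3LYP-D3(BJ)/def2-SVP in the gas phase; each barrier is counted from the separated molecules. Zero-point and thermal terms come from a frequency calculation at B3LYP-D3(BJ)/def2-SVP, at 298.15 K.

For the first reaction, in kcal/mol: 50.9 in electronic energy, 52.1 with zero-point energy, 51.0 as an enthalpy, 63.0 as a free energy (harmonic, 1 atm), 61.4 as a free energy (low modes after Grimme, 1 M). For the second reaction, in kcal/mol: 51.7 in electronic energy, 53.1 with zero-point energy, 51.3 as an enthalpy, 60.0 as a free energy (harmonic, 1 atm), 58.1 as a free energy (low modes after Grimme, 1 M).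

From 1 atm to 1 M both free-energy barriers fall by 1.9 kcal/mol at 298.15 K (RT ln 24.46): in each reaction two molecules become one saddle point. The low modes' treatment after Grimme moves the first reaction's barrier by +0.3 and the second's by 0.0 kcal/mol in the last step, apart from the standard state.

In electronic energy the two barriers lie within 1.0 kcal/mol of each other; in free energy (low modes after Grimme, 1 M) the first reaction's is the higher by 3.3 kcal/mol. Step by step, the first reaction's barrier less the second's changes by -0.2 with zero-point energy, by +0.7 on the way to enthalpy, by +3.3 on the way to free energy and by +0.3 kcal/mol in the last step: together +4.1 kcal/mol, from -0.8 kcal/mol in electronic energy to +3.3 kcal/mol in free energy (low modes after Grimme, 1 M); a plus raises the first reaction's barrier against the second's. The largest of the four parts is that of the step to free energy; among pairs of this kind (a hydrogen at the changing bonds in one reaction alone; both from two molecules to one) chosen as this one is, computed alike, in which one step leads at all, it is that step in 42 of every 100. From enthalpy to free energy (harmonic, 1 atm) the first reaction's barrier shifts by +12.0 and the second reaction's by +8.7 kcal/mol; 3.3 kcal/mol lies between the two steps, and the higher one is the first reaction's. The first reaction's step from enthalpy to free energy (harmonic, 1 atm), +12.0 kcal/mol, by its parts: +10.5 from translation, +4.3 from rotation, -2.8 kcal/mol from vibrations. Of the second reaction's step of +8.7 kcal/mol from enthalpy to free energy (harmonic, 1 atm), translation gives +8.4, rotation +0.9, the vibrations -0.6 kcal/mol. The gap between the two steps comes from the motion of whole molecules (translation and rotation), 5.5 kcal/mol; 2.2 kcal/mol of it is taken back by the vibrations; in 82 of 100 pairs of this kind in which this step leads the larger of the two differences comes from the motion of whole molecules. In 67 of 100 pairs of this kind the zero-point step is the lower where a hydrogen is among the atoms whose bonds form or break; in this pair the two zero-point steps are about the same; here every pair of the kind is counted, whichever step leads, and only the two zero-point steps are compared.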